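`CC[C:1](/[CH:4]=[N:2]/C1CC1)=[N+:6]=[N-:5]`

Let us begin with what sits where. The ethyl group stands on C1, the carbon that carries the diazo group. N6 is the inner diazo nitrogen and N5 the terminal one. C4 bears one hydrogen and is joined to C1 on one side and to the imine nitrogen N2 on the other. N2 carries the cyclopropyl group. The step on our board is `CC[C:1](/[CH:4]=[N:2]/C1CC1)=[N+:6]=[N-:5]>>CC[c:1]1[cH:4][n:2](C2CC2)[n:5][n:6]1`.

As drawn, from left to right, this step is a ring closure of an alpha-diazoimine to a 1,2,3-triazole.

N2-N5 is the bond that forms. The drawn product has a five-membered ring.

What should we look for from the structures alone? The forecaster pictured a pericyclic closure with no intermediate. It reasoned that the lone pair of N2 would attack N5. The forecaster assumed that the reactant would have to bring N2 near N5, at a cost that should stay small in a flexible chain. From all this it expected a low barrier. The forecaster judged that losing the diazo function and gaining an aromatic ring should release a large amount of energy.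

How high is the barrier, then? Unless something else is named, an energy here is an electronic energy at ωB97M-V/def2-TZVP on geometries from B3LYP-D3(BJ)/def2-SVP in the gas phase and a barrier is counted from the reactant at its lowest located minimum. Our starting number is an 11.2 kcal/mol barrier in electronic energy above the reactant at its lowest located minimum at ωB97M-V/def2-TZVP//B3LYP-D3(BJ)/def2-SVP in the gas phase. The blind forecast of 12.0 kcal/mol for the barrier in electronic energy above the reactant at its lowest located minimum at ωB97M-V/def2-TZVP//B3LYP-D3(BJ)/def2-SVP in the gas phase lies 0.8 kcal/mol over the calculated value and counts as a hit.

Now we go through the kinds of energy on the board. Zero-point energy is the vibrational energy that a molecule keeps even in its lowest state. With that term included, we reach a 10.7 kcal/mol barrier in electronic energy with zero-point energy above the reactant at its lowest located minimum at ωB97M-V/def2-TZVP//B3LYP-D3(BJ)/def2-SVP in the gas phase. Enthalpy comes next, with a 10.3 kcal/mol barrier in enthalpy above the reactant at its lowest located minimum at ωB97M-V/def2-TZVP//B3LYP-D3(BJ)/def2-SVP in the gas phase. Free energy brings us to a 10.8 kcal/mol barrier in free energy (harmonic, 1 atm) above the reactant at its lowest located minimum at ωB97M-V/def2-TZVP//B3LYP-D3(BJ)/def2-SVP in the gas phase. The standard state is the next thing to vary, and here we read a 10.8 kcal/mol barrier in free energy (harmonic, 1 M) above the reactant at its lowest located minimum at ωB97M-V/def2-TZVP//B3LYP-D3(BJ)/def2-SVP in the gas phase. Then the low modes get their own treatment, which leaves an 11.1 kcal/mol barrier in free energy (low modes after Grimme, 1 atm) above the reactant at its lowest located minimum at ωB97M-V/def2-TZVP//B3LYP-D3(BJ)/def2-SVP in the gas phase. At the end of this line stands an 11.1 kcal/mol barrier in free energy (low modes after Grimme, 1 M) above the reactant at its lowest located minimum at ωB97M-V/def2-TZVP//B3LYP-D3(BJ)/def2-SVP in the gas phase.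

From where do we count? So far the count has started from the reactant at its lowest located minimum. The path has a starting point of its own, which brings us to a 9.8 kcal/mol barrier in electronic energy above the minimum at the reactant end of the path at ωB97M-V/def2-TZVP//B3LYP-D3(BJ)/def2-SVP in the gas phase.

Now to where the step leads. We find a reaction energy that comes to -26.6 kcal/mol in electronic energy between the minima at the two ends of the path at ωB97M-V/def2-TZVP//B3LYP-D3(BJ)/def2-SVP in the gas phase. We also find a reaction energy that comes to -21.5 kcal/mol in electronic energy between the minima at the two ends of the path at B3LYP-D3(BJ)/def2-SVP in the gas phase. We note a reaction energy that comes to -25.2 kcal/mol in electronic energy between the reactant and the product, each at its lowest located minimum at ωB97M-V/def2-TZVP//B3LYP-D3(BJ)/def2-SVP in the gas phase. The blind forecast of -28.0 kcal/mol for the reaction energy in electronic energy between the reactant and the product, each at its lowest located minimum at ωB97M-V/def2-TZVP//B3LYP-D3(BJ)/def2-SVP in the gas phase lies 2.8 kcal/mol under the calculated value.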